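Note to self on the addition of two ketenes, forecast against calculation. The forecaster could see the two drawn molecules, the product, and the list of bonds that change. It could not see a single energy, length or bond order. The reaction as drawn is `CC=[C:4]=[O:3].O=[C:8]=[CH:1][OH:5]>>C/C=[C:4](/[OH:3])[C:8](=O)[CH:1]=[O:5]`. To fix the names: partner A is `O=[C:8]=[CH:1][OH:5]`, which bears C1, O5, H5 and C8, and partner B is `CC=[C:4]=[O:3]`, which bears O3 and C4.

What the drawing alone tells me: C8-C4 forms, and this new carbon-carbon bond joins the two molecules. H5 moves from one oxygen to the other, so O5-H5 breaks and O3-H5 forms. C8-C1 drops to a single bond, and C1-O5 rises to a double bond. C4-O3 drops to a single bond. The reacting atoms C4, O3, H5, O5, C1 and C8 close a ring of six atoms at the transition state.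

Now the forecast. The forecaster pictured the hydroxyl-bearing ketene as an enol-type nucleophile that would attack the central carbon of the other ketene. It reasoned that this central carbon should be the most electrophilic site, because both pi systems would pull density away from it. The forecaster thought the hydroxyl group would push up the energy of the attacking pi bond and would also supply the proton. The methyl group was expected to be only a mild donor that should not blunt the electrophilic carbon much. The forecaster argued that handing a proton to a ketene oxygen should be easy, and it expected the approach to the cumulene carbon to be unhampered. From this the forecaster concluded that the barrier should lie below that of an ordinary thermal ene reaction without vanishing. For the geometry, the forecaster expected the carbon-carbon bond to be partly made at the saddle point, and it expected the hydroxyl bond to be stretched yet still largely whole. The forecaster judged that an energy-releasing step with partly made bonds should have a central transition state.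

On to the calculation, geometry before energy. The optimised saddle point has a single imaginary frequency of 522i cm-1, and C8-C4 makes up 76% of the stretching of the three forming and breaking bonds in the imaginary mode. The new carbon-carbon contact comes out as C8-C4 measuring 1.94 Å at the transition state, against C8-C4 measuring 1.48 Å at the product end of the path. On that distance, the blind forecast of 2.05 Å for C8-C4 at the transition state is 0.11 Å longer than the calculated value and counts as a hit. The proton is the next thing to locate. The hydroxyl bond starts as O5-H5 measuring 0.97 Å at the reactant end of the path and the saddle point shows O5-H5 measuring 1.02 Å at the transition state. The forecast of 1.15 Å for O5-H5 is 0.13 Å longer than the calculated value and counts as a hit. For the other side of the proton, O3-H5 at the transition state, 1.55 Å, is longer than O5-H5, 1.02 Å.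

How far has each bond come? One convention for what follows: bond orders are Wiberg bond orders in the IAO basis and charges are IAO charges, at B3LYP-D3(BJ)/def2-SVP. In these terms C8-C4 stands at 37% of its change in bond order at the transition state, while O3-H5 stands at 19% of its change in bond order and O5-H5 stands at 20% of its change in bond order. Averaged, the three forming and breaking bonds have made 25% of their change in bond order on average. The calculation also yields a synchronicity of 0.76 at the transition state. Concerning where the saddle point sits along the path, the blind forecast that the transition state would be central does not hold: the transition state is early.

Charge flow between the molecules is worth noting too: partner A has given up 0.23 e of charge at the transition state, and partner B has taken up 0.23 e of charge at the transition state.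

Finally the energy. Convention for the energies: barriers are counted from the separated molecules; unless something else is named they are given in electronic energy, in the gas phase, at ωB97M-V/def2-TZVP//B3LYP-D3(BJ)/def2-SVP. Splitting the climb into parts, the 17.5 kcal/mol of electronic energy to distort partner A, the 19.3 kcal/mol of electronic energy to distort partner B and the electronic interaction energy of -25.8 kcal/mol between them add up to the barrier of 11.0 kcal/mol in electronic energy above the separated molecules at B3LYP-D3(BJ)/def2-SVP in the gas phase. A second functional on the same structures returns a 20.0 kcal/mol barrier in electronic energy above the separated molecules at M06-2X/def2-TZVP//B3LYP-D3(BJ)/def2-SVP in the gas phase. The reference number for these notes is a 20.1 kcal/mol barrier in electronic energy above the separated molecules at ωB97M-V/def2-TZVP//B3LYP-D3(BJ)/def2-SVP in the gas phase. Against it, the blind forecast of 17.0 kcal/mol for the barrier in electronic energy above the separated molecules at ωB97M-V/def2-TZVP//B3LYP-D3(BJ)/def2-SVP in the gas phase lies 3.1 kcal/mol under the calculated value.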